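On the way through `[H]/[N:1]=[CH:4]\C.C/[CH:9]=[C:7](/C)N>>C[C@H:4]1[NH:1][C@@:7](C)(N)[C@H:9]1C`, two new bonds have to be made: C9-C4 and C7-N1. Nothing is cut outright. C7-C9 drops to a single bond and C4-N1 drops to a single bond, so the double bond of each starting material is spent on the new framework. The small partner is an imine with a hydrogen on N1 and a methyl group on C4. In the other partner, C7 carries a methyl group and an amino group, while C9 carries a methyl group and a hydrogen. The product is a four-membered ring running N1, C7, C9, C4, with the amino group still on C7.

At the saddle point the reacting atoms form a ring of four atoms. That structure and the minima on both sides were optimised at B3LYP-D3(BJ)/def2-SVP, and every other level here is a single point on those geometries. How high is the barrier at the level that produced the structures? And what number comes out when the same structures go to other levels?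

Unless something else is named, an energy here is an electronic energy at B3LYP-D3(BJ)/def2-SVP in the gas phase, and a barrier is counted from the separated molecules. The calculation puts this step at a 44.3 kcal/mol barrier in electronic energy above the separated molecules at B3LYP-D3(BJ)/def2-SVP in the gas phase.

Now the other levels, taken by name. The first single point gives a 51.7 kcal/mol barrier in electronic energy above the separated molecules at B3LYP/def2-SVP//B3LYP-D3(BJ)/def2-SVP in the gas phase. The next one comes to a 46.4 kcal/mol barrier in electronic energy above the separated molecules at M06-2X/def2-TZVP//B3LYP-D3(BJ)/def2-SVP in the gas phase. The third stands at a 45.5 kcal/mol barrier in electronic energy above the separated molecules at ωB97M-V/def2-TZVP//B3LYP-D3(BJ)/def2-SVP in the gas phase.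

Anyone quoting this barrier has to name the level behind it, so I also want each shift spelled out, in the same order. In electronic energy in the gas phase, the change from B3LYP-D3(BJ)/def2-SVP to B3LYP/def2-SVP//B3LYP-D3(BJ)/def2-SVP raises the barrier, counted from the separated molecules, by 7.5 kcal/mol. For the next level, in electronic energy in the gas phase, the change from B3LYP-D3(BJ)/def2-SVP to M06-2X/def2-TZVP//B3LYP-D3(BJ)/def2-SVP raises the barrier, counted from the separated molecules, by 2.1 kcal/mol. And for the third, in electronic energy in the gas phase, the change from B3LYP-D3(BJ)/def2-SVP to ωB97M-V/def2-TZVP//B3LYP-D3(BJ)/def2-SVP raises the barrier, counted from the separated molecules, by 1.2 kcal/mol.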